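`C=[N:3][N:1](C)C.N/[CH:8]=[CH:5]\N`

Look at the ring of four reacting atoms at the saddle point, N1, N3, C8 and C5, in the step `C=[N:3][N:1](C)C.N/[CH:8]=[CH:5]\N>>C=[N:3][CH:8](N)[CH:5](N)[N:1](C)C`. What can you read off the drawing? The molecule `C=[N:3][N:1](C)C` holds a nitrogen-nitrogen bond, N1-N3, with two methyl groups on N1 and a methylene end on N3. Its partner `N/[CH:8]=[CH:5]\N` carries one amino group on each of C5 and C8, and these two carbons share a double bond. Now go to the product. N1-C5 is a new bond, N3-C8 is a new bond, N1-N3 is lost, and C5-C8 drops to a single bond. Walk round the ring and you will see that each of its four sides is a bond that changes. The two carbons now stand between the two nitrogens in an open chain.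

Where do the structures come from? The saddle point and the minima on both sides were optimised at B3LYP-D3(BJ)/def2-SVP, and M06-2X/def2-TZVP and ωB97M-V/def2-TZVP are single points on those geometries. That leaves you two questions: how high is the barrier for this step, and how far does the number differ from level to level? Keep one convention in mind: barriers are counted from the separated molecules; unless something else is named they are given in electronic energy, in the gas phase, at B3LYP-D3(BJ)/def2-SVP.

Take the single points one at a time, shifts before barriers. Set against B3LYP-D3(BJ)/def2-SVP, M06-2X/def2-TZVP//B3LYP-D3(BJ)/def2-SVP raises the barrier, counted from the separated molecules, by 6.8 kcal/mol, both in electronic energy in the gas phase. For the second single point, set against B3LYP-D3(BJ)/def2-SVP, ωB97M-V/def2-TZVP//B3LYP-D3(BJ)/def2-SVP raises the barrier, counted from the separated molecules, by 5.6 kcal/mol, both in electronic energy in the gas phase. And the barriers themselves, level by level? Keeping the structures of the saddle point and of the minima on both sides as B3LYP-D3(BJ)/def2-SVP gave them, the barrier in electronic energy above the separated molecules in the gas phase is 56.5 kcal/mol at B3LYP-D3(BJ)/def2-SVP, 63.3 kcal/mol at M06-2X/def2-TZVP and 62.1 kcal/mol at ωB97M-V/def2-TZVP.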